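As drawn, `c1ccc([C:8]#[N+:2][CH2-:6])cc1.FC(F)(F)[C:4]#[N:9]>>FC(F)(F)[C:4]1=[N:9][CH2:6][N:2]=[C:8]1c1ccccc1` places a phenyl group on C8 and a trifluoromethyl group on C4. C6 is a methylene end with the formal negative charge, and its neighbour N2 bears the formal positive charge. N9 is the terminal nitrogen of the cyano group, with C4 as its carbon. Partner A is `[CH2-:6][N+:2]#[C:8]c1ccccc1`, which bears N2, C6 and C8, and partner B is `[N:9]#[C:4]C(F)(F)F`, which bears C4 and N9. The step drawn here, read from left to right, is a 1,3-dipolar cycloaddition of a nitrile ylide to a nitrile.

Reading across the arrow, C8-C4 forms and C6-N9 forms, while C4-N9 and N2-C8, drawn triple on the left, are drawn double on the right. The drawn product holds a five-membered ring, with the phenyl group and the trifluoromethyl group on neighbouring ring carbons. Several questions stand open. How long are the two new bonds at the saddle point, and how far has each come in bond order? Which partner gives electrons to the other? What does it cost to bend each partner into shape? How high is the barrier, and where does the step end?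

The saddle point, a structure with a single imaginary frequency of 185i cm-1, shows C8-C4 at 2.26 Å and C6-N9 at 2.53 Å at the transition state. The corresponding lengths are C8-C4 at 1.51 Å at the product end of the path and C6-N9 at 1.45 Å. For the progress of the bonds, by bond order is meant the Wiberg bond order in the IAO basis, by charge the IAO charge, at B3LYP-D3(BJ)/def2-SVP. In these terms, C8-C4 has made 22% of its change in bond order at the transition state, and C6-N9 has made 14% of its change in bond order. On average the two forming bonds stand at 18% of their change in bond order. Of the bonds present in the partners, the saddle point has a C4-N9 bond order of 2.63 and a C6-N2 bond order of 1.60. The transition state is early, and the path runs in one stage.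

Turning to the flow of electrons, partner A has given up 0.24 e of charge at the transition state, and partner B has taken up 0.24 e of charge at the transition state. The gap from the HOMO of partner B to the LUMO of partner A at B3LYP-D3(BJ)/def2-SVP, 9.1 eV, is larger than the gap from the HOMO of partner A to the LUMO of partner B at B3LYP-D3(BJ)/def2-SVP, 4.5 eV. For the energies, unless something else is named, an energy here is an electronic energy at ωB97M-V/def2-TZVP on geometries from B3LYP-D3(BJ)/def2-SVP in the gas phase, and a barrier is counted from the separated molecules. Bending each partner into shape has its price: the electronic distortion energy of partner A at B3LYP-D3(BJ)/def2-SVP in the gas phase, 7.2 kcal/mol, and that of partner B, 8.0 kcal/mol, are about the same.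

How high, then, is the barrier? The calculation finds a barrier in electronic energy above the separated molecules at ωB97M-V/def2-TZVP//B3LYP-D3(BJ)/def2-SVP in the gas phase that comes to -2.0 kcal/mol. The second measure is a barrier in electronic energy above the complex of the two partners at ωB97M-V/def2-TZVP//B3LYP-D3(BJ)/def2-SVP in the gas phase that comes to 3.4 kcal/mol. The minus sign means that the saddle point lies below the separated molecules, which first bind to a complex 5.4 kcal/mol below them. The step ends with a -73.4 kcal/mol reaction energy in electronic energy between the separate, relaxed molecules of the two sides at ωB97M-V/def2-TZVP//B3LYP-D3(BJ)/def2-SVP in the gas phase.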